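`CC(=O)O/[CH:2]=[CH:5]/[CH:4]=[CH2:9].O=[N+]([O-])[C:1]#[C:3]C(F)(F)F`

Let us stand at one position, the group on C2, and list what we try there: acetoxy, bromo, methoxycarbonylamino, methylthio, methoxy, ethylthio, nitro, phenylthio, dimethoxyboryl, cyano, methyl and cyclopropyl. We draw the acetoxy member as our model: `CC(=O)O/[CH:2]=[CH:5]/[CH:4]=[CH2:9].O=[N+]([O-])[C:1]#[C:3]C(F)(F)F>>CC(=O)O[C@@H:2]1[CH:5]=[CH:4][CH2:9][C:1]([N+](=O)[O-])=[C:3]1C(F)(F)F`. The diene is `C=C/C=C/OC(C)=O`, and the partner in all twelve members is `O=[N+]([O-])[C:1]#[C:3]C(F)(F)F`, an alkyne with a nitro group on C1 and a trifluoromethyl group on C3.

Two bonds form, C9-C1 and C2-C3, and the reacting atoms form a ring of six atoms at the transition state. Along the way C4-C5 rises to a double bond, while C9-C4 and C5-C2 each drop to a single bond. C1-C3, triple in the drawing of the alkyne, is double in the product.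

What differs between the members? In each one the group is bonded directly to C2, one of the two atoms of the new C2-C3 bond. So we can sort the members by the atom that joins the group to that carbon. Sulfur does this in methylthio, ethylthio and phenylthio, and oxygen in acetoxy and methoxy. Nitrogen does it in methoxycarbonylamino and nitro, carbon in methyl, cyclopropyl and cyano, boron in dimethoxyboryl, and bromine in bromo.

How high is the climb for each member, and what changes along with it?

We need energies now. Here the level is ωB97M-V/def2-TZVP//B3LYP-D3(BJ)/def2-SVP in the gas phase, energies are told in electronic energy and a barrier is measured from the separated molecules, save where something else is named. Set acetoxy against bromo, and the calculation finds that the barrier in electronic energy above the separated molecules at ωB97M-V/def2-TZVP//B3LYP-D3(BJ)/def2-SVP in the gas phase for the bromo member, 11.6 kcal/mol, is higher than that for the acetoxy member, 7.5 kcal/mol. Methoxycarbonylamino meets methylthio next: the barrier in electronic energy above the separated molecules at ωB97M-V/def2-TZVP//B3LYP-D3(BJ)/def2-SVP in the gas phase for the methoxycarbonylamino member, 5.9 kcal/mol, and that for the methylthio member, 6.7 kcal/mol, are about the same. We put methoxy beside ethylthio, where the barrier in electronic energy above the separated molecules at ωB97M-V/def2-TZVP//B3LYP-D3(BJ)/def2-SVP in the gas phase for the methoxy member, 6.7 kcal/mol, is lower than that for the ethylthio member, 7.9 kcal/mol. For methyl and cyclopropyl, the barrier in electronic energy above the separated molecules at ωB97M-V/def2-TZVP//B3LYP-D3(BJ)/def2-SVP in the gas phase for the methyl member, 8.5 kcal/mol, and that for the cyclopropyl member, 8.1 kcal/mol, are about the same. Phenylthio and dimethoxyboryl make another pair, and the barrier in electronic energy above the separated molecules at ωB97M-V/def2-TZVP//B3LYP-D3(BJ)/def2-SVP in the gas phase for the phenylthio member, 8.3 kcal/mol, and that for the dimethoxyboryl member, 8.1 kcal/mol, are about the same. That leaves nitro and cyano: the highest barriers in electronic energy above the separated molecules at ωB97M-V/def2-TZVP//B3LYP-D3(BJ)/def2-SVP in the gas phase in the series are about the same: 14.1 kcal/mol for the nitro member and 13.4 kcal/mol for the cyano member. Across the twelve, the computed barriers span a range of 8.2 kcal/mol between the lowest and the highest value of the barrier in electronic energy above the separated molecules at ωB97M-V/def2-TZVP//B3LYP-D3(BJ)/def2-SVP in the gas phase in the series.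

Does the reaction energy go along with the barrier here? We write the values out: in rising order of the reaction energy in electronic energy between the separate, relaxed molecules of the two sides at ωB97M-V/def2-TZVP//B3LYP-D3(BJ)/def2-SVP in the gas phase: the phenylthio member, -87.8 kcal/mol; the methylthio member, -85.8 kcal/mol; the bromo member, -84.7 kcal/mol, and the dimethoxyboryl member, -84.7 kcal/mol, and the methyl member, -84.7 kcal/mol, and the acetoxy member, -84.2 kcal/mol, and the cyclopropyl member, -84.2 kcal/mol, and the ethylthio member, -83.9 kcal/mol, about the same; the nitro member, -81.0 kcal/mol, and the methoxy member, -80.6 kcal/mol, and the methoxycarbonylamino member, -80.6 kcal/mol, about the same; the cyano member, -77.6 kcal/mol.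

Among the twelve members, in twenty-four of the thirty-eight pairs that differ in both, the lower barrier in electronic energy above the separated molecules at ωB97M-V/def2-TZVP//B3LYP-D3(BJ)/def2-SVP in the gas phase goes with the lower reaction energy between the separate, relaxed molecules of the two sides, in the other fourteen with the higher: the two do not go one way together; in seven further pairs the barrier differs though the reaction energy does not.

Now we turn to the saddle point itself. Bond orders are Wiberg bond orders in the IAO basis, at B3LYP-D3(BJ)/def2-SVP. How far has the reaction come there? The transition state is early in all twelve members. Which of the two new bonds has come further? We take two members with different atoms on C2. C9-C1 has covered 27% of the way to its product bond order at the transition state of the phenylthio member, and C2-C3 has covered 13% of the way to its product bond order. For the boron group, at the transition state of the dimethoxyboryl member, C9-C1 and C2-C3 are about equally far along.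

Next we look at the new bond on the carbon that carries the group. With sulfur on C2, the optimised structures have a C2-C3 distance of 2.69 Å at the transition state of the methylthio member, a C2-C3 distance of 2.69 Å at the transition state of the ethylthio member and a C2-C3 distance of 2.72 Å at the transition state of the phenylthio member. With oxygen there, we read a C2-C3 distance of 2.57 Å at the transition state of the acetoxy member and a C2-C3 distance of 2.63 Å at the transition state of the methoxy member. The two nitrogen groups have a C2-C3 distance of 2.64 Å at the transition state of the methoxycarbonylamino member and a C2-C3 distance of 2.49 Å at the transition state of the nitro member. The carbon groups have a C2-C3 distance of 2.58 Å at the transition state of the methyl member, a C2-C3 distance of 2.61 Å at the transition state of the cyclopropyl member and a C2-C3 distance of 2.53 Å at the transition state of the cyano member. Boron and bromine complete the set with a C2-C3 distance of 2.51 Å at the transition state of the dimethoxyboryl member and a C2-C3 distance of 2.60 Å at the transition state of the bromo member.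

Does the C2-C3 distance at the transition state go along with the barrier?

Among the twelve members, in thirty of the thirty-five pairs that differ in both, the lower barrier in electronic energy above the separated molecules at ωB97M-V/def2-TZVP//B3LYP-D3(BJ)/def2-SVP in the gas phase goes with the longer C2-C3 distance at the transition state, in the other five with the shorter; in ten further pairs the barrier differs though that distance does not.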